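Exam question: for the step `C[C:8](C)=[N+:9](C1CC1)[BH3-:3]>>C[CH:8](C)[N:9](C1CC1)[BH2:3]`, which bonds change between the named atoms, and how high is its barrier?

On the left, C8 carries two methyl groups and is double-bonded to N9; N9 also carries a cyclopropyl group and B3, and B3 carries H3 and two further hydrogens. The step drawn here, read from left to right, is a hydride shift from boron to carbon in the Lewis adduct of a borane and an imine. The step starts from the Lewis adduct of the borane and the imine, and the B-N bond stays; the saddle point and the path are computed here for that adduct alone, in the gas phase.

The reactant is drawn with a positive formal charge on N9 and a negative formal charge on B3, and the product is drawn with no formal charges. H3 leaves B3 and passes to C8: the B3-H3 bond breaks and the H3-C8 bond forms. The C8-N9 bond drops to a single bond. C8 and its two methyl groups make up an isopropyl group on N9 in the product. B3 there has three neighbours, two hydrogens and N9.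

As its zero a barrier has the reactant at its lowest located minimum; the structures are the gas-phase ones throughout, and a solvent model is laid on them in single-point calculations; one level serves throughout, B3LYP-D3(BJ)/def2-SVP, and the energies are electronic. This step has a barrier of 25.4 kcal/mol in the gas phase and one of 28.8 kcal/mol in a conductor-like polarizable continuum model of acetonitrile; the shift with the change of medium is +3.4 kcal/mol. Across the 108 steps counted in this class, the median of the shifts is +2.7 kcal/mol, and +1.9 kcal/mol to +3.3 kcal/mol is the span of eight in ten; this step belongs to those counted and lies above that span. As for a further step of this class, the barrier in the gas phase plus 2.7 kcal/mol serves as the estimate of the one in the conductor-like model of acetonitrile, the margin being 0.8 kcal/mol, the farthest that the span runs from its median; the margin takes up the spread of the shift: how near a continuum model comes to a real solvent is another matter. Taking this step as the case, 25.4 kcal/mol plus 2.7 kcal/mol is 28.1 kcal/mol; the barrier computed in the conductor-like model of acetonitrile is 28.8 kcal/mol, and that leaves 0.7 kcal/mol, inside the margin; without the 2.7 kcal/mol of the rule the gap is 3.4 kcal/mol; the margin goes by the span's longer side, so a step past the end that lies nearer the median may still be inside it.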